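The forecaster saw the structures, the bonds that change, the level and the medium. It saw no number of the calculation. I start from the same drawing: `C[B:3](c1ccoc1)[CH2:7][C:5]#[N:1]>>C[B:3](c1ccoc1)[N:1]=[C:5]=[CH2:7]`. As drawn, from left to right, this step is a 1,3 shift of boron from carbon to nitrogen in alpha-boryl nitriles.

First I read the left side. B3 carries a methyl group and a furan ring. B3 also holds C7, a methylene carbon. C7 is joined to C5, and C5 is triple-bonded to N1. Now the right side. B3 sits on N1, and C5 has double bonds to N1 and to C7. So B3-C7 breaks and B3-N1 forms. C5-N1 goes from a triple bond to a double bond as drawn. C7-C5 rises to a double bond. That settles the bookkeeping. I move on.

Next comes the forecaster's reasoning. The forecaster reasoned that the empty p orbital on boron would seek the nitrogen lone pair. It reasoned that bending this lone pair toward B3 would cost energy. The forecaster thought the methyl group would do little. It reasoned that the furan ring would donate pi density into the empty orbital and raise the barrier somewhat. It guessed a barrier from those effects.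

Then the geometry. The forecaster expected B3-C7 to be stretched beyond a normal single bond. It expected B3-N1 to be short already because the nitrogen lone pair should engage boron strongly once bent toward it. The forecaster judged the ketenimine to be not much more stable than the nitrile. It expected the two bond changes to be roughly balanced, so that the transition state would sit at the center of the path.

Now the height of the climb. Unless the sentence names something else, read every energy as electronic energy at ωB97X-D/def2-TZVP on geometries from B3LYP-D3(BJ)/def2-SVP in the gas phase and every barrier as measured from the minimum at the reactant end of the path. For this step the calculation gives a 32.3 kcal/mol barrier at ωB97X-D/def2-TZVP//B3LYP-D3(BJ)/def2-SVP in the gas phase, in electronic energy, above the minimum at the reactant end of the path. The blind forecast of 26.0 kcal/mol for the barrier in electronic energy above the minimum at the reactant end of the path at ωB97X-D/def2-TZVP//B3LYP-D3(BJ)/def2-SVP in the gas phase was 6.3 kcal/mol too low. Next comes a 1.8 kcal/mol reaction energy at ωB97X-D/def2-TZVP//B3LYP-D3(BJ)/def2-SVP in the gas phase, in electronic energy, between the minima at the two ends of the path. The path has a single stage.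

I turn to the bond that breaks. The reactant has B3-C7 measuring 1.60 Å at the reactant end of the path. The optimised structure at the top of the climb has B3-C7 measuring 2.05 Å at the transition state. The forecast of 2.00 Å for B3-C7 was 0.05 Å too short, which counts as a hit.

Now the bond that forms. The product has B3-N1 measuring 1.41 Å at the product end of the path. The top of the climb has B3-N1 measuring 1.72 Å at the transition state. The forecast of 1.72 Å for B3-N1 was exactly right, which counts as a hit.

Now the electrons. By bond order is meant the Wiberg bond order in the IAO basis, by charge the IAO charge, at B3LYP-D3(BJ)/def2-SVP. I take the charges atom by atom. I note 0.30 e on B3 at the reactant end of the path against 0.32 e on B3 at the transition state. For the methylene carbon I have -0.42 e on C7 at the reactant end of the path against -0.36 e on C7 at the transition state. The third atom has -0.26 e on N1 at the reactant end of the path against -0.25 e on N1 at the transition state.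

How far have the bonds come? The bonds to boron show B3-N1 with a bond order of 0.58 and B3-C7 with a bond order of 0.44. The cyano side shows C7-C5 with a bond order of 1.37 and C5-N1 with a bond order of 2.21. B3-N1 has made 47% of its change in bond order, and B3-C7 has made 60% of its change in bond order. On average the two forming and breaking bonds stand at 53% of their change in bond order. The calculation adds a synchronicity of 0.87 at the transition state. The blind forecast that the transition state would be central holds: this is a central transition state.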